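`COc1cccc([C:7](=O)[O:1]/[CH:2]=[CH:3]\[CH:5]=[N:9]\C)c1`

Reacting atoms: C7 is the carbonyl carbon of a benzoate whose ring has a methoxy group meta to C7, and its single-bonded oxygen O1 is attached to the vinyl carbon C2. At the other end of the chain, N9 is an imine nitrogen that carries a methyl group and is double-bonded to C5. The step as drawn: `COc1cccc([C:7](=O)[O:1]/[CH:2]=[CH:3]\[CH:5]=[N:9]\C)c1>>COc1cccc([C:7](=O)[N:9](C)/[CH:5]=[CH:3]\[CH:2]=[O:1])c1`. As drawn, from left to right, this step is a 1,5-shift of an acyl group from oxygen to nitrogen. The reactant is an ester of an enol with an imine at the end of its chain. The chain runs O1, C2, C3, C5, N9, with C3-C2 and N9-C5 drawn as double bonds and C5-C3 as a single bond. O1 and C5 stand cis on C3-C2. Each of C2, C3 and C5 carries one hydrogen, and N9 carries none on either side. In the reactant N9 has two partners, C5 and the methyl carbon, while O1 has C7 and C2. The product is an amide and an aldehyde in one molecule. N9 is now the amide nitrogen, bonded to three carbons: C7, C5 and the methyl carbon. C2 is the aldehyde carbon, and O1 is its carbonyl oxygen, with C2 as its sole partner. N9 and C2 stand cis on C5-C3. One bond is new on the product side: N9-C7 forms. One is gone: O1-C7 breaks. In the same step, C5-C3 rises to a double bond and C2-O1 rises to a double bond, while N9-C5 drops to a single bond and C3-C2 drops to a single bond. The two levels differ in how the energy is computed, not in the structures: the geometries are those of B3LYP-D3(BJ)/def2-SVP; a reaction energy is the difference between the reactant and the product, each at its lowest located minimum; all energies are electronic energies in the gas phase. For this step the calculation gives a reaction energy of -5.7 kcal/mol at B3LYP-D3(BJ)/def2-SVP and of -5.5 kcal/mol at B3LYP-D3(BJ)/def2-TZVP; that is a shift of +0.2 kcal/mol. Within the class, over 156 counted steps, the same change of level shifts the reaction energy by +1.5 kcal/mol in the median, by +0.6 kcal/mol to +2.4 kcal/mol in eight of ten; this step is among those counted and lies under that span. For a further step of this class, add 1.5 kcal/mol to the value at B3LYP-D3(BJ)/def2-SVP, and the result estimates that step's reaction energy at B3LYP-D3(BJ)/def2-TZVP, with a margin of 0.9 kcal/mol (how far that span reaches from its median); the margin is on the shift between the two levels alone, not on how accurate either level is. Applied to this step, the rule turns -5.7 kcal/mol into -4.2 kcal/mol (plus 1.5 kcal/mol), where B3LYP-D3(BJ)/def2-TZVP gives -5.5 kcal/mol, 1.3 kcal/mol away, outside the margin.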